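`CC(C)O/[CH:6]=[CH:4]/[CH2:2][B:8](F)F`

I start with the drawing. Boron B8 carries two fluorines and sits on C2, a methylene end. C2 is joined to C4, and C4 is double-bonded to C6. C6 carries a hydrogen and an isopropoxy group, bound through its oxygen. The step as drawn is `CC(C)O/[CH:6]=[CH:4]/[CH2:2][B:8](F)F>>CC(C)O[C@H:6]([CH:4]=[CH2:2])[B:8](F)F`. The step drawn here, read from left to right, is a 1,3-borotropic shift of an allylboron compound. So B8-C6 forms and B8-C2 breaks. C2-C4 rises to a double bond and C4-C6 drops to a single bond. In the product, C6 carries both the oxygen and the boron.

How high should the barrier be? The forecaster pictured the empty boron orbital bridging both ends of the allyl unit. The forecaster reasoned that lone pairs on the two fluorines would feed that orbital. That should make boron a weaker electrophile and should raise the barrier. The oxygen should stabilise the reactant through conjugation with the double bond. The forecaster mistakenly thought that electron density from the oxygen should also help boron reach C6, but the oxygen makes C4, not C6, the nucleophilic carbon.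

Where should the step end? The forecaster wrongly supposed that, in the product, the oxygen lone pair should donate toward boron and should make up for the lost conjugation, but oxygen and boron are not conjugated across the saturated C6. The forecaster judged the terminal vinyl group a loss against the internal alkene. It mistakenly thought the new secondary carbon-boron bond stronger than the primary one, though a primary one is usually the stronger. The forecaster concluded that the product would lie below the reactant.

Now I need an energy. Here the level is ωB97M-V/def2-TZVP//B3LYP-D3(BJ)/def2-SVP in the gas phase, energies are told in electronic energy and a barrier is measured from the reactant at its lowest located minimum, save where something else is named. I take the climb first. The calculation gives a barrier of 37.2 kcal/mol at ωB97M-V/def2-TZVP//B3LYP-D3(BJ)/def2-SVP in the gas phase, in electronic energy, above the reactant at its lowest located minimum. On the height of that climb, the blind forecast of 22.0 kcal/mol for the barrier in electronic energy above the reactant at its lowest located minimum at ωB97M-V/def2-TZVP//B3LYP-D3(BJ)/def2-SVP in the gas phase was 15.2 kcal/mol too low.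

Next I move the zero. The count from the other start comes to a barrier of 33.6 kcal/mol at ωB97M-V/def2-TZVP//B3LYP-D3(BJ)/def2-SVP in the gas phase, in electronic energy, above the minimum at the reactant end of the path.

Now I keep the geometries and change the method. With the saddle point and the minima on both sides kept as optimised at B3LYP-D3(BJ)/def2-SVP, the barrier in electronic energy above the reactant at its lowest located minimum in the gas phase comes to 36.7 kcal/mol at B3LYP-D3(BJ)/def2-SVP, 39.2 kcal/mol at B3LYP/6-31G(d), 40.5 kcal/mol at B3LYP-D3(BJ)/def2-TZVP, 38.2 kcal/mol at ωB97X-D/def2-TZVP and 37.2 kcal/mol at ωB97M-V/def2-TZVP. I take the shifts one at a time. Set against B3LYP-D3(BJ)/def2-SVP, B3LYP/6-31G(d)//B3LYP-D3(BJ)/def2-SVP raises the barrier, counted from the reactant at its lowest located minimum, by 2.5 kcal/mol; both barriers are in electronic energy in the gas phase. Next, set against B3LYP-D3(BJ)/def2-SVP, B3LYP-D3(BJ)/def2-TZVP//B3LYP-D3(BJ)/def2-SVP raises the barrier, counted from the reactant at its lowest located minimum, by 3.8 kcal/mol; both barriers are in electronic energy in the gas phase. Then, set against B3LYP-D3(BJ)/def2-SVP, ωB97X-D/def2-TZVP//B3LYP-D3(BJ)/def2-SVP raises the barrier, counted from the reactant at its lowest located minimum, by 1.5 kcal/mol; both barriers are in electronic energy in the gas phase.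

That leaves the end of the step. The step has a reaction energy of 9.5 kcal/mol at ωB97M-V/def2-TZVP//B3LYP-D3(BJ)/def2-SVP in the gas phase, in electronic energy, between the reactant and the product, each at its lowest located minimum. The blind forecast of -3.0 kcal/mol for the reaction energy in electronic energy between the reactant and the product, each at its lowest located minimum at ωB97M-V/def2-TZVP//B3LYP-D3(BJ)/def2-SVP in the gas phase was 12.5 kcal/mol too low. The path has a reaction energy of 7.6 kcal/mol at ωB97M-V/def2-TZVP//B3LYP-D3(BJ)/def2-SVP in the gas phase, in electronic energy, between the minima at the two ends of the path. I also note a reaction energy of 8.2 kcal/mol at B3LYP-D3(BJ)/def2-SVP in the gas phase, in electronic energy, between the minima at the two ends of the path.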